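Let us start with what is drawn, and with what hangs on the reacting atoms: `CC(C)C[C@H:2]1[CH:6]=[CH:8][CH2:9]1>>CC(C)C/[CH:2]=[CH:6]/[CH:8]=[CH2:9]`. As drawn, from left to right, this step is an electrocyclic ring opening of a cyclobutene.

What sits on the ring, then? You find exactly one substituent, an isobutyl group, and it stands on C2. Walk along it from the ring: a methylene carbon, then a carbon with two methyl groups. None of these atoms carries a label, and none of them has a bond that changes. C2 also holds one hydrogen, and it is drawn with a defined configuration, the one stereocentre of the molecule. Next to it, C6 and C8 share the ring's double bond, each with one hydrogen. C9 is the ring's methylene carbon, with two hydrogens, and it links C8 back to C2. Count the ring: C2, C6, C8, C9, four carbons in all.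

Which bonds change? One bond breaks: C2-C9, the single bond between the substituted carbon and the methylene carbon. That break opens the ring. C2-C6, drawn single in the reactant, rises to a double bond. C8-C9, also drawn single, rises to a double bond. C6-C8, the ring's double bond, drops to a single bond.

What do you have on the right? An open chain with two double bonds, joined by C6-C8. C2 now bears the isobutyl group and one hydrogen, its stereocentre gone, and the double bond at C2 is drawn trans. C9 has become a methylene end, with its two hydrogens.

Counted from the reactant at its lowest located minimum: electronic energies, gas phase, geometries from B3LYP-D3(BJ)/def2-SVP throughout.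

At B3LYP-D3(BJ)/def2-SVP this step's barrier is 32.6 kcal/mol, at B3LYP-D3(BJ)/def2-TZVP 30.4 kcal/mol: a move by -2.2 kcal/mol.

Its class, 208 steps computed alike, has a median of -2.1 kcal/mol for that change, with eight of ten from -2.4 kcal/mol to -1.6 kcal/mol: this step lies inside that span.

A next step of this class computed alike: its barrier at B3LYP-D3(BJ)/def2-SVP plus the class's median, give or take 0.5 kcal/mol, is what to expect at B3LYP-D3(BJ)/def2-TZVP: it held in eight of ten or more of these steps.

For this step too the sum came within the allowance: 30.5 kcal/mol, 0.1 kcal/mol from its barrier at B3LYP-D3(BJ)/def2-TZVP.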